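Bonds to track in `[BH3-:9][NH3+:8].C[C@@H](c1ccncc1)[CH:2]=[O:4]>>[BH2:9][NH2:8].C[C@@H](c1ccncc1)[CH2:2][OH:4]`: H8-O4 and H9-C2 form, H8-N8 and B9-H9 break. As drawn, from left to right, this step is a transfer of two hydrogens from an amine borane to a carbonyl group.

Start with the amine borane, `[BH3-:9][NH3+:8]`. It is drawn with a formal negative charge on B9 and a formal positive charge on N8, and these two atoms are joined by one bond. B9 carries three hydrogens, H9 among them. N8 also carries three, H8 among them. Hydrogen is all that sits on either atom besides its partner across the B9-N8 bond.

The carbonyl partner, `C[C@H]([CH:2]=[O:4])c1ccncc1`, is an aldehyde. C2 is double-bonded to O4, carries one hydrogen of its own and is joined to a neighbouring carbon. That neighbour bears a methyl group, a hydrogen and a pyridine ring, and it is a stereocentre, drawn with the same configuration on both sides of the reaction. The ring has six members, one of them nitrogen, and it is attached through the carbon opposite that nitrogen. So the reacting carbon has a hydrogen on it and a branched carbon next to it, and the aromatic ring stands one carbon away from C2.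

Now the walk through the step. H8 leaves N8 and ends on O4, while H9 leaves B9 and ends on C2. The hydrogen from nitrogen goes to the oxygen, and the hydrogen from boron goes to the carbon. That makes two bonds formed and two broken, all in the same step. C2-O4 drops to a single bond. In the product `C[C@H]([CH2:2][OH:4])c1ccncc1`, C2 carries two hydrogens, the former H9 and the one it had from the start, and O4 is the oxygen of a hydroxyl group holding the former H8. The other product, `[BH2:9][NH2:8]`, keeps B9 and N8 joined, with two hydrogens on each atom and the formal charges gone. The methyl group, the stereocentre and the pyridine ring stand in the product exactly as they stood in the aldehyde.

How far a bond has come means the share that it has made of its change in Wiberg bond order between the path's two ends; energies are electronic, at B3LYP-D3(BJ)/def2-SVP, in the gas phase, counted from the complex of the two partners. The step has a barrier of 8.4 kcal/mol and a reaction energy of -19.1 kcal/mol. The saddle point in numbers: H8-O4 1.39 Å (bond order 0.27), H9-C2 1.38 Å (bond order 0.43), H8-N8 1.14 Å (bond order 0.62) and B9-H9 1.37 Å (bond order 0.51). At the saddle point the four forming and breaking bonds have come 38% of their way on the mean; its class, 235 steps computed alike, has a median of 38%, with eight of ten from 34% to 40%: this step lies inside that span. Cut in two at their median reaction energy, -17.5 kcal/mol, these steps part so: the more downhill half has its saddle points at a median of 36%, the other half at 39%: in this class the bonds have come less far at the saddle points of the more downhill steps; this step is of the more downhill half. From class to class: of the 167 classes computed alike, the third whose median reaction energies are the most downhill (-107.9 kcal/mol to -35.0 kcal/mol) has its classes' saddle points at a median of 26%, the middle third 39%, the third at the uphill end (-7.8 kcal/mol to +38.4 kcal/mol) 51%; this step's class, at -17.5 kcal/mol, is of the middle third; for related steps textbooks know this direction, the more downhill the earlier the saddle point, as the Hammond postulate. On a next step of this step's class allow for 4 points to either side of the class's median: eight of ten or more of its steps lie within that; less far the more downhill that next step is.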